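`N#CC/[CH:2]=[S+:1]/[O-:9].FC(F)(F)[C:7]#[CH:6]>>N#CC[C@H:2]1[S:1][O:9][C:7](C(F)(F)F)=[CH:6]1`

`N#CC/[CH:2]=[S+:1]/[O-:9].CC(C)(C)[C:7]#[CH:6]>>CC(C)(C)[C:7]1=[CH:6][C@H:2](CC#N)[S:1][O:9]1`

One class holds both reactions shown: taken from left to right as drawn, either one is a 1,3-dipolar cycloaddition of a sulfine (a thiocarbonyl oxide) to an alkyne.

The trifluoromethyl member and the tert-butyl member start from the same sulfine on the left-hand side, `N#CC/[CH:2]=[S+:1]/[O-:9]`. It has a cyanomethyl group and a hydrogen on C2, a double bond from C2 to S1, a positive charge on S1, and O9 on S1 with the negative charge. Beside it stands a terminal alkyne with its hydrogen on C6: `[CH:6]#[C:7]C(F)(F)F` in the trifluoromethyl member, `[CH:6]#[C:7]C(C)(C)C` in the tert-butyl member. The right-hand side is a single molecule in each case, `N#CC[C@@H:2]1[CH:6]=[C:7](C(F)(F)F)[O:9][S:1]1` and `CC(C)(C)[C:7]1=[CH:6][C@H:2](CC#N)[S:1][O:9]1`. Each is a five-membered ring running C2, S1, O9, C7, C6 and back to C2, with no formal charges. For the chemist drawing it, two bonds are new in both reactions: C2-C6 forms and O9-C7 forms. C2-S1 drops to a single bond, and C6-C7, triple on the left-hand side, is double on the right-hand side. No pair of atoms bonded on the left-hand side is parted on the right-hand side. The one group changed is the trifluoromethyl or tert-butyl group, and it sits directly on C7, an atom whose bonds change. On the left-hand side C7 is the alkyne carbon without hydrogen; on the right-hand side it is the ring carbon bonded to O9.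

Which member has the lower, that is the more negative, reaction energy is said only for differences above 1.0 kcal/mol; reactants and products keep the structures optimised at B3LYP-D3(BJ)/def2-SVP, at whichever level their energy is computed; the four reaction energies are electronic energies, computed for the gas phase; right-hand side less left-hand side, taken between the separate, relaxed molecules of the two sides: that is either member's reaction energy.

At B3LYP/def2-SVP, -65.6 kcal/mol is computed as the reaction energy of the trifluoromethyl member, -62.6 kcal/mol as that of the tert-butyl member: a difference of 3.0 kcal/mol, and the trifluoromethyl member lies lower.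

The trifluoromethyl member's reaction energy at B3LYP-D3(BJ)/def2-SVP amounts to -71.7 kcal/mol, the tert-butyl member's to -71.4 kcal/mol; neither is named as the lower, since 0.3 kcal/mol is too close to call.

The difference, the tert-butyl member's reaction energy less the trifluoromethyl member's, is what a formal exchange would cost or give: the tert-butyl member's reaction forwards together with the trifluoromethyl member's backwards.

The shifts from B3LYP/def2-SVP to B3LYP-D3(BJ)/def2-SVP are -6.1 kcal/mol (the trifluoromethyl member) and -8.8 kcal/mol (the tert-butyl member); that takes the difference from +3.0 kcal/mol to +0.3 kcal/mol: a change of 2.7 kcal/mol.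

For 566 pairs from 461 reactions of the class, this change of level shifts a reaction energy by 8.4 kcal/mol and the difference within a pair by 0.7 kcal/mol, median sizes; in eight pairs out of ten the difference changes by at most 1.3 kcal/mol; a lower member can be named at B3LYP/def2-SVP in 429 pairs: at B3LYP-D3(BJ)/def2-SVP the same member is lower in 390, the other in 1, and the call is too close in 38; this pair was itself counted.

If a further pair from the class is to be judged, the difference at B3LYP/def2-SVP serves as the estimate at B3LYP-D3(BJ)/def2-SVP, to within 1.3 kcal/mol eight times out of ten; of the 429 ranked pairs the ranking survives in 390; single reaction energies are shifted at least twice as much, 8.4 kcal/mol against 0.7 kcal/mol in the median; whether either level is right in itself, these counts do not say.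

This pair's own difference changes by 2.7 kcal/mol between the two settings, outside the rule's 1.3 kcal/mol; at B3LYP/def2-SVP the lower reaction energy belongs to the trifluoromethyl member; at B3LYP-D3(BJ)/def2-SVP the call is too close.

How often such an estimate holds was counted on some computed cases of the class; for further cases it may hold less often.

A basis as small as def2-SVP describes oxidised sulfur poorly. The reaction energies are better taken from ωB97M-V/def2-TZVP, which on the same geometries gives -59.4 kcal/mol for the trifluoromethyl member and -58.5 kcal/mol for the tert-butyl member.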